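What could the forecaster see, and what was hidden from it? It saw the drawn structures, `O=[C:8]1[CH2:7][CH2:4][C@@H:5]1O` on one side and `[CH2:7]=[CH2:4]` with `O=[C:8]=[CH:5]O` on the other, and it was told which bonds change. It saw no length, no energy and no bond order from any calculation.

The drawing itself tells a plain story. The four ring atoms are C8, C7, C4 and C5. C8 carries the carbonyl oxygen and C5 carries the hydroxy group. C5-C4 breaks and C7-C8 breaks, so the ring falls into two fragments of two carbons each. C4-C7 rises to a double bond, and C5-C8 rises to a double bond.

What did the forecaster make of this? The forecaster reasoned that the two cuts would be uneven. It expected C7-C8 to stay the shorter of the two at the saddle point, because the carbon that becomes the middle of the ketene should still be partly bound there. The forecaster argued that the oxygen on C5 could steady the character that C5 would take on as C5-C4 stretches, so that this bond should be drawn out to the longer separation. On the height of the climb, the forecaster reasoned that two single bonds would have to be given up before the new double bonds could pay anything back. It also expected the opening of the small ring and the hydroxy group to take something off that cost. On the place of the saddle point, the forecaster judged that stretched bonds with C7-C8 still retained should put it midway, and it guessed central.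

What has to be known before any of this can be weighed? The starting lengths come to mind at once. The calculation gives C5-C4 at 1.57 Å at the reactant end of the path and C7-C8 at 1.53 Å. Where do these two bonds stand at the saddle point? There the calculation gives 2.71 Å for C5-C4 and 2.05 Å for C7-C8 at the transition state. Is that point a true saddle, and what moves in it? It has a single imaginary frequency of 279i cm-1, and C7-C8 makes up 90% of the stretching of the two breaking bonds in the imaginary mode.

Lengths alone do not say how much bonding is left. For that a convention is needed: charges are IAO charges and bond orders are Wiberg bond orders in the IAO basis, at B3LYP-D3(BJ)/def2-SVP. The calculation then gives a bond order of 0.12 for C5-C4 at the transition state and a bond order of 0.33 for C7-C8. The two bonds that remain in the fragments show a bond order of 1.49 for C5-C8 and a bond order of 1.54 for C4-C7. How far along is each cut? C5-C4 has covered 88% of the way to its product bond order, and C7-C8 has covered 66% of the way to its product bond order. As for the course of the whole event, the path runs in one stage, and along the path C7-C8 lags behind C5-C4.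

Now the energy, and with it a second convention: the level is ωB97M-V/def2-TZVP//B3LYP-D3(BJ)/def2-SVP in the gas phase and the energies are given in electronic energy, unless something else is named; a barrier is counted from the minimum at the reactant end of the path. The calculation gives a barrier of 51.3 kcal/mol in electronic energy above the minimum at the reactant end of the path at ωB97M-V/def2-TZVP//B3LYP-D3(BJ)/def2-SVP in the gas phase. The other end of the path is fixed by a reaction energy of 37.8 kcal/mol in electronic energy between the minima at the two ends of the path at ωB97M-V/def2-TZVP//B3LYP-D3(BJ)/def2-SVP in the gas phase.

That leaves the guesses, one at a time. On the bond next to the hydroxy group: the blind forecast of 2.30 Å for C5-C4 at the transition state came out 0.41 Å too short. On the bond next to the carbonyl group: the forecast of 1.90 Å for C7-C8 came out 0.15 Å too short, which counts as a hit. On the height of the climb: the blind forecast of 52.0 kcal/mol for the barrier in electronic energy above the minimum at the reactant end of the path at ωB97M-V/def2-TZVP//B3LYP-D3(BJ)/def2-SVP in the gas phase came out 0.7 kcal/mol too high, which counts as a hit. On the place of the saddle point along the path: the blind forecast that the transition state would be central does not hold: this is a late transition state.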